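Here is your molecule. `c1ccc(CSc2c[n:2][c:4]([NH:9][C:5](=[O:3])[c:7]3[n:6]ccc[cH:8]3)s2)cc1` Begin at the benzene ring at the far end. A methylene carbon leaves it and reaches a sulfur, and that sulfur sits on a five-membered thiazole ring, where N2 and the ring sulfur flank C4. From C4 step to N9, which holds H9, and then to C5, which holds O3 and leads through C7 into a six-membered pyridine ring with N6 beside C7. The bond you watch is C5-N9. The motion is a turn around the bond from carbon to nitrogen in an N-aryl amide. Every bond stays in place along the way, and start and end share one drawing. The origin of both energies and geometries is OrbMol v2, a neural network potential.

The forecaster saw the structures, the kind of step and a remark on the starting form, and no number. The forecaster read the start as the usual trans amide, nearly flat, with H9 turned toward N6 in a five-membered contact, the thiazole sulfur beside O3 and N6 kept away from O3, and judged it strongly stabilised. Twisting, the forecaster reasoned, broke the amide conjugation and the hydrogen bond together. The electron-poor thiazole competed for the nitrogen lone pair and lowered the barrier somewhat, while the lost hydrogen bond pushed the other way, and the two seemed roughly to offset, leaving a barrier slightly above that of a simple anilide-type amide. At the end, the forecaster pictured H9 beside O3 and the thiazole pressed against the pyridine ring, paying the normal cis penalty along with crowding that twisting or a contact between sulfur and nitrogen partly relieved. At the saddle, the forecaster saw C5-N9 stretch to almost a single bond, held slightly short by the acyl and ring attachments.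

What did the calculation find? Gas-phase electronic energy is meant, measured from the starting minimum. On that scale you meet a climb of 21.2 kcal/mol to the saddle point. One initial conformer stands behind the barrier. On the barrier the forecaster offered 18.0 kcal/mol, which is 3.2 kcal/mol too low.

What about the far side? The second minimum sits 11.6 kcal/mol above the first, and from that minimum the molecule has ahead of it a barrier of 9.6 kcal/mol for the way back. The forecast of 8.0 kcal/mol for the end minus the start was 3.6 kcal/mol too low.

Now look at the axis itself. In the starting form C5-N9 is 1.36 Å, at the top of the barrier 1.44 Å, in the final form 1.37 Å. On the axis at the transition state the forecaster named 1.43 Å, which is 0.01 Å too short. Two further readings sit beside it. The total of the bond angles around N9 reads about 340° at the top of the barrier, against 360° in the starting form and 360° in the final form. In the starting form C5-O3 is 1.22 Å, at the top of the barrier 1.20 Å, in the final form 1.21 Å.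

How do the groups travel around the axis? The torsion O3-C5-N9-H9 is about 180° in the starting form, 112° at the top of the barrier and about 10° in the final form. The torsion angle O3-C5-N9-C4 is about 0° in the starting form, -117° at the top of the barrier and about -160° in the final form. C4 and H9 trade places: C4 is on the side of O3 in the starting form, H9 in the final form. At the top of the barrier C4 and H9 straddle the carbonyl plane and lean away from O3.

Where does H9 go relative to the pyridine ring? In the starting form H9···N6 is 2.2 Å, at the top of the barrier 2.8 Å, in the final form 3.8 Å. Do the rings stay put? The tilt about N9-C4, counted from flat, is about 0° in the starting form, about 30° at the top of the barrier and about 20° in the final form. The tilt about C5-C7, counted from flat, reads about 10° at the top of the barrier, against about 0° in the starting form and about 40° in the final form. A turn about C5-C7 comes with the motion.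

OrbMol v2 was trained to match ωB97M-V/def2-TZVPD. Keep the route in mind as you leave this molecule. Just one of the two paths over the top was computed.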